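I start with what is drawn. The first partner is `CC(=O)[C:3]#[N+:2][O-:1]`. Its C3 carries an acetyl group on one side and is triply bonded to N2 on the other. N2 bears the formal positive charge and O1 the negative one. The second partner is `[CH:7]#[C:9]COC`. Its C9 carries a methoxymethyl group, and C7 carries only a hydrogen. The product is `COC[c:9]1[cH:7][o:1][n:2][c:3]1C(C)=O`, a ring of five atoms as drawn. Two new bonds are needed. C3-C9 forms. O1-C7 forms. At the transition state the reacting atoms make a ring of five atoms.

Now the view from the structures alone. The forecaster reasoned that the acetyl group should help the dipole slightly. It thought that the methoxymethyl group would leave the triple bond almost unchanged. The forecaster concluded that the electronic match should be moderate. For the reaction energy, the forecaster argued that two pi bonds would be traded for two sigma bonds. It reasoned that a stable heteroaromatic ring would add to the release, and that the acetyl group in the product should add a bit further.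

I need an energy now, and a convention with it: unless something else is named, an energy here is an electronic energy at ωB97M-V/def2-TZVP on geometries from B3LYP-D3(BJ)/def2-SVP in the gas phase, and a barrier is counted from the separated molecules. For the climb to the saddle point the calculation gives a barrier in electronic energy above the separated molecules at ωB97M-V/def2-TZVP//B3LYP-D3(BJ)/def2-SVP in the gas phase that comes to 11.9 kcal/mol. The blind forecast of 14.0 kcal/mol for the barrier in electronic energy above the separated molecules at ωB97M-V/def2-TZVP//B3LYP-D3(BJ)/def2-SVP in the gas phase came out 2.1 kcal/mol too high. Next I ask what the ring closure returns, and I find a -89.4 kcal/mol reaction energy in electronic energy between the separate, relaxed molecules of the two sides at ωB97M-V/def2-TZVP//B3LYP-D3(BJ)/def2-SVP in the gas phase. On that energy, the blind forecast of -66.0 kcal/mol for the reaction energy in electronic energy between the separate, relaxed molecules of the two sides at ωB97M-V/def2-TZVP//B3LYP-D3(BJ)/def2-SVP in the gas phase came out 23.4 kcal/mol too high.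

Where do I count from? The two partners can meet in a complex on the way. From that zero the same saddle point shows a barrier in electronic energy above the complex of the two partners at ωB97M-V/def2-TZVP//B3LYP-D3(BJ)/def2-SVP in the gas phase that comes to 18.6 kcal/mol. At the geometry's own level, counted from the complex of the two partners the barrier in electronic energy at B3LYP-D3(BJ)/def2-SVP in the gas phase is 9.0 kcal/mol higher than counted from the separated molecules. One caution: in a basis of this size each partner borrows the other's basis functions once the two are close, which lowers the complex and the transition state by a few kcal/mol against the separated molecules (basis-set superposition).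

I keep the geometries and change the level. Side by side, the barrier in electronic energy above the separated molecules in the gas phase, always with the saddle point and the minima on both sides as optimised at B3LYP-D3(BJ)/def2-SVP, comes to 7.3 kcal/mol at B3LYP-D3(BJ)/def2-SVP, 12.6 kcal/mol at B3LYP/6-31G(d), 10.4 kcal/mol at M06-2X/6-31G(d), 13.2 kcal/mol at ωB97X-D/6-311+G(d,p) and 11.9 kcal/mol at ωB97M-V/def2-TZVP. One shift I note by itself: in electronic energy in the gas phase, the change from B3LYP-D3(BJ)/def2-SVP to ωB97X-D/6-311+G(d,p)//B3LYP-D3(BJ)/def2-SVP raises the barrier, counted from the separated molecules, by 5.8 kcal/mol.

The medium comes at the end. For toluene, going from the gas phase to the SMD (solvation model based on density) continuum model of toluene at B3LYP-D3(BJ)/def2-SVP, in electronic energy, raises the barrier, counted from the separated molecules, by 2.3 kcal/mol. For acetonitrile, going from the gas phase to the SMD (solvation model based on density) continuum model of acetonitrile at B3LYP-D3(BJ)/def2-SVP, in electronic energy, raises the barrier, counted from the separated molecules, by 3.1 kcal/mol.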